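`[Pd+:5]<-1([CH2:2][CH2:4]c2cccc(c2-c2ccc3c(c2)[nH]c(=O)[nH]3)C#N)<-[P:1](CC[P:3]1(C)C)(C)C`

Next to the metal sit P1 and P3, joined in one ring with Pd5, and C2, the end of the alkyl chain, and that chain is where your question lands. One carbon along, C4 carries an aromatic ring, and that ring bears a cyano group and, on the carbon beside its attachment, a second aromatic system in which a benzene ring is fused to a ring with two nitrogen-hydrogen groups and a carbonyl. Those outer groups stay outside the bonds that change. Here is the step: `[Pd+:5]<-1([CH2:2][CH2:4]c2cccc(c2-c2ccc3c(c2)[nH]c(=O)[nH]3)C#N)<-[P:1](CC[P:3]1(C)C)(C)C>>[PdH+:5]<-1<-2(<-[CH:4](c3cccc(C#N)c3-c3ccc4[nH]c(=O)[nH]c4c3)=[CH2:2]1)<-[P:3](C)(C)CC[P:1]2(C)C`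

What happens here is the loss of a beta hydrogen from a cationic palladium alkyl to the metal. The ligands of Pd5 at the start include bis(dimethylphosphino)ethane, and the complex is a cation with one charge, treated without a counterion. A neural network potential named OrbMol v2 yielded both energies and geometries. By the drawing, Pd5-H4 forms, and C4-H4 breaks; C4 joins Pd5 as part of the bound alkene.

The drawing leaves two questions open. What does the metal already hold before the hydrogen moves? At the start H4 and C4 are held by Pd5 in an agostic contact, which the drawing does not show. Which atoms stand opposite each other across the metal, and do the ligands trade places? At the start C2 stands across Pd5 from P3, at the end the former H4 from P1, and no rearranged form was calculated.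

Now walk through the three points in order. How far does H4 travel from C4, and how does it settle on the metal? C4-H4 is 1.16 Å in the first minimum and 1.70 Å at the saddle, and Pd5-H4 goes from 1.60 Å in the transition state to 1.58 Å in the second minimum. The angle C4-H4-Pd5 runs from 88° in the transition structure to 69° in the second minimum. What happens to the carbon pair on its way to becoming the alkene? In the first minimum Pd5-C4 is 2.43 Å, at the transition state 2.29 Å, and Pd5-C2 runs from 2.03 Å in the first minimum to 2.15 Å in the transition structure and to 2.29 Å in the second minimum. C2-C4 is 1.51 Å in the first minimum, 1.41 Å at the saddle point and 1.37 Å in the second minimum. And the two phosphorus atoms? Pd5-P3 runs from 2.38 Å through 2.28 Å in the transition structure to 2.23 Å, and Pd5-P1 is 2.23 Å in the first minimum, 2.32 Å at the saddle and 2.36 Å in the second minimum.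

That is the shape; the energies come next. OrbMol v2 imitates ωB97M-V/def2-TZVPD; a small network trained at that level on similar steps corrected its electronic energies. Zero-point energy is missing from the electronic energies, while a hydrogen moves in this step. Barriers count from the starting minimum, as gas-phase electronic energy. The forward step climbs a 5.2 kcal/mol barrier. The path began from a single initial conformer. The second minimum sits 2.2 kcal/mol above the first. Just this step of the cycle was computed.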